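The question is which bonds change in the step `CC[C:9](=O)[O:4]/[C:1](C)=[N:2]/c1cccc([N+](=O)[O-])c1>>CC[C:9](=O)[N:2](c1cccc([N+](=O)[O-])c1)[C:1](C)=[O:4]`, how high its barrier is and what its transition state looks like.

At first sight of the structures the forecaster pictured the propionyl group walking from O4 to N2.

The step drawn here, read from left to right, is a Mumm rearrangement.

The drawing shows what has to move. In the reactant, C1 bears a methyl group, is double-bonded to N2 and is single-bonded to O4. N2 carries the aryl ring with its nitro group in the meta position, and O4 carries the propionyl group through its carbonyl carbon C9. In the product, N2 carries the aryl ring, the propionyl group and an acetyl group, and C1 is the carbonyl carbon of that acetyl group with O4 as its oxygen. So N2-C9 forms and O4-C9 breaks in the same step. C1-O4 rises to a double bond and C1-N2 drops to a single bond. The aryl ring, the nitro group, the ethyl group on C9 and the methyl group on C1 are drawn alike on both sides.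

The forecaster pictured the transition state as a tight ring of N2, C1, O4 and C9. It expected C9 to look roughly like a tetrahedral carbon with two long partial bonds. The forecaster reasoned that a tight ring of this kind would carry a considerable cost. The forecaster argued that the nitro group would make N2 a poorer nucleophile and would raise the barrier. It thought the ethyl group on C9 should make that carbon slightly less electrophilic. The forecaster assumed that nothing around the molecule would assist the redistribution of charge, and it expected all of this to weigh on the barrier.

The forecaster reasoned that the product should be the more stable side, with two true carbonyl groups on N2. It reasoned that this driving force should pull the transition state toward the reactant side. The forecaster argued that the tight ring would still demand substantial development of both bonds. It concluded that the transition state would be central. The forecaster expected the nitrogen-carbon bond to be still long and the oxygen-carbon bond to be stretched.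

The saddle point that the calculation locates has a single imaginary frequency of 315i cm-1. Of the stretching of the two forming and breaking bonds in the imaginary mode, N2-C9 makes up 40%, and of the stretching of the two forming and breaking bonds in the imaginary mode, O4-C9 makes up 60%.

The bond that breaks runs from an O4-C9 distance of 1.41 Å at the reactant end of the path to an O4-C9 distance of 1.80 Å at the transition state.

The forecast of 1.85 Å for O4-C9 was 0.05 Å too long, which counts as a hit.

The bond that forms comes to an N2-C9 distance of 1.91 Å.

The forecast of 1.95 Å for N2-C9 was 0.04 Å too long, which counts as a hit.

That bond ends at an N2-C9 distance of 1.43 Å at the product end of the path.

With the geometry in hand, the next question is the energy of the step. What follows is electronic energy at ωB97M-V/def2-TZVP on geometries from B3LYP-D3(BJ)/def2-SVP in the gas phase, with each barrier counted from the minimum at the reactant end of the path, wherever nothing else is named. The step as drawn comes with a reaction energy of -12.3 kcal/mol in electronic energy between the minima at the two ends of the path at ωB97M-V/def2-TZVP//B3LYP-D3(BJ)/def2-SVP in the gas phase.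

The barrier in electronic energy above the minimum at the reactant end of the path in the gas phase, always with the saddle point and the minima on both sides as optimised at B3LYP-D3(BJ)/def2-SVP, comes to 16.0 kcal/mol at B3LYP-D3(BJ)/def2-SVP, 20.7 kcal/mol at M06-2X/6-31G(d), 15.7 kcal/mol at PBE0-D3(BJ)/def2-TZVP, 17.5 kcal/mol at ωB97X-D/6-311+G(d,p) and 18.3 kcal/mol at ωB97M-V/def2-TZVP.

The blind forecast of 31.0 kcal/mol for the barrier in electronic energy above the minimum at the reactant end of the path at ωB97M-V/def2-TZVP//B3LYP-D3(BJ)/def2-SVP in the gas phase was 12.7 kcal/mol too high.

The surroundings of the molecule are a further question. The barrier, counted from the reactant at its lowest located minimum, moves by 0.6 kcal/mol on the way from the gas phase into the SMD (solvation model based on density) continuum model of acetonitrile, at B3LYP-D3(BJ)/def2-SVP, in electronic energy: the two values count as about the same. The barrier, counted from the reactant at its lowest located minimum, moves by 0.8 kcal/mol on the way from the gas phase into the SMD (solvation model based on density) continuum model of toluene, at B3LYP-D3(BJ)/def2-SVP, in electronic energy: the two values count as about the same.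

How far have the bonds come at the saddle point? By bond order is meant the Wiberg bond order in the IAO basis, by charge the IAO charge, at B3LYP-D3(BJ)/def2-SVP. The oxygen that gives up C9 carries -0.33 e on O4 at the reactant end of the path and then -0.42 e on O4 at the transition state. The nitrogen carries -0.33 e on N2 at the reactant end of the path and then -0.29 e on N2 at the transition state. The carbon in transit carries 0.54 e on C9 at the reactant end of the path and then 0.50 e on C9 at the transition state.

Around C9 the optimised structure has N2-C9 with a bond order of 0.41 and O4-C9 with a bond order of 0.44. Around C1 it has C1-O4 with a bond order of 1.35 and C1-N2 with a bond order of 1.46.

N2-C9 stands at 38% of its change in bond order, and O4-C9 stands at 51% of its change in bond order. On average the two forming and breaking bonds stand at 45% of their change in bond order, alongside a synchronicity of 0.85 at the transition state.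

The blind forecast that the transition state would be central holds: the saddle point is central.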